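`C/[C:9]([C:8](=[O:7])[C:6](N)=O)=[CH:1]\N`

Bonds to make and break: C6-C1 and C8-C6, in `C/[C:9]([C:8](=[O:7])[C:6](N)=O)=[CH:1]\N>>C[C:9](=[C:8]=[O:7])[C@@H:1](N)[C:6](N)=O`. A class here gathers steps in which the same bonds change; in this step a carbon-carbon bond forms, a carbon-carbon bond breaks, a carbon-carbon single bond becomes a double bond and a carbon-carbon double bond becomes a single bond; its fellow members are steps that start from one molecule, from two public data sets, recomputed here. For the class it counts which bonds change and which of them share an atom, nothing else in the molecule; no member has more than 10 non-hydrogen atoms.

The reactant is one open chain with no ring. C9 carries a methyl group and is double-bonded to C1, which carries one hydrogen and an amino group, so C1 and C9 make up an enamine unit. C9 is also bonded to C8, a ketone carbon with O7 as its oxygen. C8 is bonded in turn to C6, the carbon of a primary amide group, which bears its own oxygen and an amino group. In the step, C8-C6 breaks and C6-C1 forms. C8-C9 rises to a double bond and C9-C1 drops to a single bond. At the saddle point C1, C6, C8 and C9 form a four-membered ring, with O7 outside it. The product is a ketene: C8 now bears only C9 and O7, each by a double bond, and C9 bears the methyl group and C1. C1 is now a stereocentre, drawn as one configuration, bearing hydrogen, its amino group, C9 and the amide carbon C6.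

Measured from the minimum at the reactant end of the path, the two barriers share one level, B3LYP-D3(BJ)/def2-SVP in the gas phase, which also gave geometries and harmonic frequencies; in this class one molecule passes through the saddle point. No vibration is ever at rest; what all of them keep at absolute zero is the zero-point energy, and its change enters the barrier. The electronic barrier of this step, 71.6 kcal/mol, becomes 69.1 kcal/mol with zero-point energy: the correction amounts to -2.5 kcal/mol. Over 812 counted steps of the class: a median correction of -2.6 kcal/mol, -3.5 kcal/mol to -1.4 kcal/mol for four in five; this step's correction lies inside that range. An estimate for a further step of the class: its electronic barrier with 2.6 kcal/mol taken off, give or take 1.2 kcal/mol; at least four counted steps in five bear that out. Applied here the rule yields 69.0 kcal/mol, the calculation 69.1 kcal/mol; that leaves 0.1 kcal/mol, which is inside the margin.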